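Two bonds have to be made in `FC(F)(F)[C:6]#[N+:9][S-:1].CC(C)(C)[C:7]#[CH:3]>>CC(C)(C)[c:7]1[c:6](C(F)(F)F)[n:9][s:1][cH:3]1`: C6-C7 and S1-C3. As drawn, from left to right, this step is a 1,3-dipolar cycloaddition of a nitrile sulfide to an alkyne. The nitrile sulfide `FC(F)(F)[C:6]#[N+:9][S-:1]` is a three-atom chain, with C6 triple-bonded to N9 and N9 singly bonded to S1, a formal positive charge on N9 and a formal negative charge on S1. C6 carries a trifluoromethyl group. The other partner is a terminal alkyne, `[CH:3]#[C:7]C(C)(C)C`: C3 bears the one hydrogen, C7 bears a tert-butyl group, and the two carbons share a triple bond. The product, `CC(C)(C)[c:7]1[cH:3][s:1][n:9][c:6]1C(F)(F)F`, is a neutral five-membered ring, an isothiazole, with its atoms in the order S1, N9, C6, C7, C3. No bond has to be broken outright. C6-N9 and C7-C3 are both ring bonds on the product side, and the formal charges are gone. The new C6-C7 bond puts the carbon with the trifluoromethyl group next to the carbon with the tert-butyl group, and the new S1-C3 bond ties sulfur to the carbon with the hydrogen. A reaction energy is the difference between the separate, relaxed molecules of the two sides; all energies are electronic energies in the gas phase; one set of geometries, optimised at B3LYP-D3(BJ)/def2-SVP, serves both levels. The reaction energy of this step is -88.7 kcal/mol at M06-2X/def2-TZVP, -94.2 kcal/mol at ωB97M-V/def2-TZVP, a shift of -5.5 kcal/mol. In this class, with 396 steps counted, the median shift is -6.8 kcal/mol, with eight of ten between -7.8 kcal/mol and -5.9 kcal/mol; this step, one of those counted, lies over that span. For a further step of this class, take 6.8 kcal/mol off its reaction energy at M06-2X/def2-TZVP to estimate the one at ωB97M-V/def2-TZVP, give or take 1.0 kcal/mol, that span's farthest reach from its median; it is the shift's spread that the margin measures: how near either level comes to the true value is another matter. On this step: -88.7 kcal/mol less 6.8 kcal/mol gives -95.5 kcal/mol; the calculation at ωB97M-V/def2-TZVP has -94.2 kcal/mol; the difference, 1.3 kcal/mol, is outside the margin.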